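What sits at the reacting atoms comes first, and the drawing shows it: `Brc1ccc(C[C:7]#[CH:3])cc1.C[B:1](Cl)[Cl:9]>>C[B:1](Cl)/[C:7](Cc1ccc(Br)cc1)=[CH:3]\[Cl:9]`. As drawn, from left to right, this step is a haloboration of an alkyne, boron and the halogen adding to one side over four centres. The alkyne is a terminal one. Its end carbon, C3, carries one hydrogen. Its inner carbon, C7, carries a methylene group, and that methylene is joined to a benzene ring with a bromine opposite the point of attachment. The other molecule is a borane: B1 carries a methyl group and two chlorines, and one of those chlorines is labelled Cl9. Two bonds form and one breaks. The new bond C7-B1 puts boron on the inner alkyne carbon. The new bond C3-Cl9 puts chlorine on the end carbon. The bond B1-Cl9 breaks, and Cl9 passes from boron to C3. C7-C3, a triple bond in the alkyne, is a double bond in the product. As drawn, B1 and Cl9 stand on the same side of that double bond. A barrier is counted from the separated molecules; all barriers rest on electronic energies from B3LYP-D3(BJ)/def2-SVP; the structures are the gas-phase ones throughout, and a solvent model is laid on them in single-point calculations. In the gas phase this step's barrier is 14.1 kcal/mol; in a conductor-like polarizable continuum model of acetonitrile it is 12.2 kcal/mol: a change of -1.9 kcal/mol. With 56 steps of this class counted, the median of the shifts is -3.3 kcal/mol, and -5.6 kcal/mol to -1.0 kcal/mol is the span of eight in ten; this step belongs to those counted and lies within that span. Should a further step of the class come up, to get the barrier in the conductor-like model of acetonitrile, take 3.3 kcal/mol off the one in the gas phase; the margin on that is 2.3 kcal/mol, the span's greatest distance from the median; the margin speaks of the shift alone and leaves open whether the continuum model is right; with 2.3 kcal/mol of margin on 3.3 kcal/mol, eight cases of ten share the sign of the shift, while its size runs from -5.6 kcal/mol to -1.0 kcal/mol. Taking this step as the case, 14.1 kcal/mol less 3.3 kcal/mol is 10.8 kcal/mol; computed in the conductor-like model of acetonitrile, the barrier is 12.2 kcal/mol; the gap, 1.4 kcal/mol, lies inside the margin; had nothing been taken off, 1.9 kcal/mol would lie between the two.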